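Look with me at this reaction before we say anything about it: `C/C(=C(/C(=O)CCCCCCC)C)[C:2](=O)[O-:9].[CH2:3](C=C)[Br:4]>>C(/C(CCCCCCC)=O)(C)=C(\C)[C:2](=O)[O:9][CH2:3]C=C.[Br-:4]`.

The forecaster pictured a single step at a primary allylic carbon, with O9 attacking C3 from the back and bromide leaving. It pictured O9, C3 and Br4 roughly in a line. In kind, the step is a substitution of halide by a carboxylate. Read the drawing for yourself: O9 carries the formal charge and is bonded to C2, while C3 carries Br4 and is bonded to the vinyl group. O9-C3 forms and C3-Br4 breaks.

What should decide the height of the barrier? The forecaster reasoned that the carboxylate was a moderate nucleophile with delocalized charge. The conjugated alkene and the ketone group should make it slightly less basic, and that should raise the barrier a little. What pulls the other way? The vinyl group should stabilize the transition state through overlap with the p-like orbital developing at C3. Bromide should be a good leaving group. The forecaster argued that bromide would hold negative charge well and that the step should release energy. The forecaster also reasoned that part of the attraction between the partners would be lost at the transition state, since the oxygen would have to give up its contacts to hydrogens. From these reasons the forecaster concluded on one figure for the barrier.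

And the lengths? A step that releases energy should have a transition state somewhat early to central. The forecaster expected C3-Br4 to be stretched and O9-C3 to be long, with the oxygen approaching in a reactant-like way.

Now turn to the calculation. A neural network potential named OrbMol v2 produced both energies and geometries. The zero is the complex of both partners, with gas-phase electronic energy, unless said otherwise.

How high is the climb? The computation returns a barrier of 14.0 kcal/mol, and the blind guess of 12.0 kcal/mol for the barrier came out 2.0 kcal/mol too low. The path started from one initial conformer.

What does the saddle point look like? Around C3 you find O9-C3-Br4 at 164° at the transition state. Charges and Wiberg bond orders are from GFN2-xTB. The bonds to watch show an O9-C3 bond order of 0.28 in the transition structure, a C3-Br4 bond order of 0.48 and a C2-O9 bond order of 1.39. And where does the charge go? The substrate has given up charge at the transition state, and the allyl bromide has taken up charge at the transition state.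

Take the bond that breaks. The reactant picture has C3-Br4 of length 1.98 Å at the path's reactant end. Next comes C3-Br4 at 2.47 Å in the transition structure, and the forecast of 2.33 Å for C3-Br4 proved 0.14 Å too short.

What about the bond that forms? The ester product shows an O9-C3 separation of 1.45 Å at the path's product end. Set beside it O9-C3 at 2.09 Å at the saddle point, and the guess of 2.05 Å for O9-C3 turned out 0.04 Å too short. The potential imitates ωB97M-V/def2-TZVPD.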